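We start at the reactant end of the path, where every bond is still as drawn in the two reactants. The reaction as drawn is `COC(=O)[N-:8][N+:3](C)=[CH2:7].CS[C:5]#[C:9]C>>COC(=O)[N:8]1[N:3](C)[CH2:7][C:9](C)=[C:5]1SC`. The step drawn here, read from left to right, is a 1,3-dipolar cycloaddition of an azomethine imine to an alkyne.

What does the azomethine imine bring to the reacting atoms? Its reacting chain runs C7, N3, N8. C7 is a methylene end, with two hydrogens, and it is joined by a double bond to N3. N3 has a formal positive charge and bears a methyl group. N8 is bonded to N3, has a formal negative charge and bears a methoxycarbonyl group, whose carbonyl carbon sits directly on N8.

What does the alkyne bring? Its two reacting atoms are C5 and C9, joined by a triple bond. Neither end carries a hydrogen. C5 bears a methylthio group, attached through sulfur, and C9 bears a methyl group.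

Which bonds form? Two bonds form, and each joins one end of the chain to one end of the alkyne. C7-C9 is a new bond between the methylene carbon and the alkyne carbon with the methyl group. N8-C5 is a new bond between the nitrogen with the methoxycarbonyl group and the alkyne carbon with the methylthio group.

What becomes of the bonds already present? No bond is marked as breaking, and every atom of both reactants ends up in the product. C7-N3 drops to a single bond. C9-C5, a triple bond in the alkyne, is drawn as a double bond in the product. The formal charges on N3 and N8 are gone from the drawn product.

What stands at the far end of the path? The drawn product is one molecule with a five-membered ring. Going round that ring, N8 is bonded to N3, N3 to C7, C7 to C9, C9 to C5, and C5 back to N8. Each ring atom keeps the group it brought: the methoxycarbonyl group on N8, the methyl group on N3, two hydrogens on C7, the methyl group on C9 and the methylthio group on C5.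

At B3LYP-D3(BJ)/def2-SVP in the gas phase: electronic energies, counted from the complex of the two partners; a bond's progress is the share made of its change in Wiberg bond order between the path's two ends. 11.8 kcal/mol is the barrier, -50.0 kcal/mol the reaction energy. The saddle point has C7-C9 at 2.11 Å (bond order 0.37) and N8-C5 at 2.69 Å (bond order 0.14). On the mean the two forming bonds have come 25% of their way at the saddle point; the 57 steps of its class computed alike show a median of 24%, eight of ten between 23% and 26%: this step lies at the upper edge of that span, within a point of its end. Of these steps the half with a reaction energy of -58.7 kcal/mol or under has its saddle points at a median of 24%, the other half at 25%: within a point of each other: in this class the two halves do not part; this step is of the less downhill half. Three classes computed alike, in the order of their median reaction energies, each with that median and with the median of how far the bonds have come at its saddle points: this step's class, 57 steps: -58.7 kcal/mol, 24%; a [2+2] cycloaddition of two ketenes to a cyclobutane-1,3-dione, 68 steps: -27.8 kcal/mol, 39%; an electrocyclic ring opening of a cyclobutenone to a vinylketene, 632 steps: -1.5 kcal/mol, 59%. On a next step of this step's class allow for 2 points to either side of the class's median: eight of ten or more of its steps lie within that.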